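Here is the step on our board: `COC(=O)[N-:7][N+:5](C)=[CH2:6].CC[C:3]#[CH:8]>>CC[C:3]1=[CH:8][N:7](C(=O)OC)[N:5](C)[CH2:6]1`. On the left, C6 is a methylene end bonded to N5, N5 carries a methyl group, and N7 next to it bears the ester group. N5 has the formal positive charge and N7 the formal negative one. On the alkyne, C3 carries the ethyl group and C8 a hydrogen. C6-C3 forms, N7-C8 forms, and C6-N5 drops to a single bond. The product we draw is a five-membered ring.

As drawn, from left to right, this step is a 1,3-dipolar cycloaddition of an azomethine imine to an alkyne.

From these structures one would expect the negative charge to spread into the ester carbonyl. The forecaster reasoned that this makes the dipole a reluctant nucleophile. The ethyl group was thought to be only a weak donor. The forecaster judged that neither partner is activated toward the other. It reasoned that the linear alkyne must bend. The dipole should lose its delocalisation as well. Two strong sigma bonds should form at the cost of one alkyne pi bond and the delocalised system of the dipole. The forecaster expected a strongly exothermic step. The stable product should bring some relief, while the adjacent nitrogen lone pairs should exact a penalty.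

Let us fix our convention before we write energies on the board. The setting, unless another is named: electronic energy, ωB97M-V/def2-TZVP//B3LYP-D3(BJ)/def2-SVP, the gas phase, with a barrier measured from the separated molecules.

For this saddle point the calculation gives a barrier of 8.3 kcal/mol in electronic energy above the separated molecules at ωB97M-V/def2-TZVP//B3LYP-D3(BJ)/def2-SVP in the gas phase. The blind forecast of 22.0 kcal/mol for the barrier in electronic energy above the separated molecules at ωB97M-V/def2-TZVP//B3LYP-D3(BJ)/def2-SVP in the gas phase proved 13.7 kcal/mol too high.

Now we ask where the count starts. Counting from the complex of the partners yields a barrier of 13.5 kcal/mol in electronic energy above the complex of the two partners at ωB97M-V/def2-TZVP//B3LYP-D3(BJ)/def2-SVP in the gas phase. We can put the same question at the level of the geometries. Counted from the complex of the two partners the barrier in electronic energy at B3LYP-D3(BJ)/def2-SVP in the gas phase is 6.8 kcal/mol higher than counted from the separated molecules. Keep basis-set superposition in mind: with a double-zeta basis, partners that sit close use each other's basis functions, so the complex and the saddle point both come out a few kcal/mol too low relative to the separated molecules.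

Next we keep those geometries and change the method. Across the methods, the barrier in electronic energy above the separated molecules in the gas phase, always with the saddle point and the minima on both sides as optimised at B3LYP-D3(BJ)/def2-SVP, comes to 3.2 kcal/mol at B3LYP-D3(BJ)/def2-SVP, 7.6 kcal/mol at M06-2X/6-311+G(d,p), 5.8 kcal/mol at M06-2X/6-31G(d), 5.6 kcal/mol at ωB97X-D/def2-SVP and 8.3 kcal/mol at ωB97M-V/def2-TZVP. Against the geometry's own level, from B3LYP-D3(BJ)/def2-SVP to M06-2X/6-311+G(d,p)//B3LYP-D3(BJ)/def2-SVP the barrier, counted from the separated molecules, rises by 4.4 kcal/mol; both barriers are in electronic energy in the gas phase. From B3LYP-D3(BJ)/def2-SVP to M06-2X/6-31G(d)//B3LYP-D3(BJ)/def2-SVP the barrier, counted from the separated molecules, rises by 2.6 kcal/mol; both barriers are in electronic energy in the gas phase. From B3LYP-D3(BJ)/def2-SVP to ωB97X-D/def2-SVP//B3LYP-D3(BJ)/def2-SVP the barrier, counted from the separated molecules, rises by 2.4 kcal/mol; both barriers are in electronic energy in the gas phase.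

One last variation remains. At B3LYP-D3(BJ)/def2-SVP, in electronic energy, a conductor-like polarizable continuum model of acetonitrile in place of the gas phase raises the barrier, counted from the separated molecules, by 4.3 kcal/mol; at B3LYP-D3(BJ)/def2-SVP, in electronic energy, the SMD (solvation model based on density) continuum model of acetonitrile in place of the gas phase raises the barrier, counted from the separated molecules, by 3.5 kcal/mol. At B3LYP-D3(BJ)/def2-SVP, in electronic energy, a conductor-like polarizable continuum model of toluene in place of the gas phase raises the barrier, counted from the separated molecules, by 2.4 kcal/mol; at B3LYP-D3(BJ)/def2-SVP, in electronic energy, the SMD (solvation model based on density) continuum model of toluene in place of the gas phase raises the barrier, counted from the separated molecules, by 1.6 kcal/mol.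

That leaves us with where the step leads. The two sides show a -66.1 kcal/mol reaction energy in electronic energy between the separate, relaxed molecules of the two sides at ωB97M-V/def2-TZVP//B3LYP-D3(BJ)/def2-SVP in the gas phase. The blind forecast of -46.0 kcal/mol for the reaction energy in electronic energy between the separate, relaxed molecules of the two sides at ωB97M-V/def2-TZVP//B3LYP-D3(BJ)/def2-SVP in the gas phase proved 20.1 kcal/mol too high. The path ends with a -60.3 kcal/mol reaction energy in electronic energy between the minima at the two ends of the path at ωB97M-V/def2-TZVP//B3LYP-D3(BJ)/def2-SVP in the gas phase. The geometry's own level has a -60.6 kcal/mol reaction energy in electronic energy between the minima at the two ends of the path at B3LYP-D3(BJ)/def2-SVP in the gas phase.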